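`C[C:9](=[O:2])[C:4](CC#N)=[C:3]=[O:5].C[C:8](C(F)(F)F)=[O:10]>>C[C:9]1=[C:4](CC#N)[C:3](=[O:5])[O:10][C@@:8](C)(C(F)(F)F)[O:2]1`

`CC[C:4](=[C:3]=[O:5])[C:9](C)=[O:2].C[C:8](C(F)(F)F)=[O:10]>>CC[C:4]1=[C:9](C)[O:2][C@:8](C)(C(F)(F)F)[O:10][C:3]1=[O:5]`

The two reactions shown share their class: either one, taken from left to right as drawn, is a [4+2] cycloaddition of an alpha-oxoketene with a carbonyl compound to a 1,3-dioxin-4-one.

One group separates the two reactions: the cyanomethyl member carries a cyanomethyl group on C4 where the ethyl member carries an ethyl group. On the left-hand side of each reaction stand two molecules. One is the alpha-oxoketene, with C4 double-bonded to C3, C3 double-bonded to O5, and C4 joined by a single bond to the carbonyl carbon C9, which is double-bonded to O2 and bears a methyl group. The other is a ketone, whose carbonyl carbon C8 is double-bonded to O10 and bears a methyl group and a trifluoromethyl group. On the right-hand side stands one molecule, with a six-membered ring of O2, C8, O10, C3, C4 and C9. In both reactions two bonds form that the left-hand side lacks, O2-C8 and C3-O10, and these close the ring. Three double bonds of the left-hand side are gone: O2-C9 drops to a single bond, C4-C3 drops to a single bond and C8-O10 drops to a single bond. C9-C4 rises to a double bond. The changed group sits on C4 on both sides, and C4 is itself an atom whose bonds change: on the left-hand side it is the ketene carbon beside C3 and C9, and on the right-hand side it is a ring atom of the new double bond, next to C3, which carries the new bond to O10. The atoms O2 and C8 of the other new bond lie further off.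

Lower means further towards the negative; at 1.0 kcal/mol or less apart, two reaction energies are too close to call; the four reaction energies are electronic energies, computed for the gas phase; either member's reaction energy is a difference between the separate, relaxed molecules of the two sides: right-hand side less left-hand side; the structures of reactants and products were optimised once, at B3LYP-D3(BJ)/def2-SVP, and both levels use them. The cyanomethyl member's reaction energy at B3LYP-D3(BJ)/def2-SVP amounts to -34.9 kcal/mol, the ethyl member's to -33.5 kcal/mol: a difference of 1.4 kcal/mol, and the cyanomethyl member lies lower. For the reaction energy at B3LYP-D3(BJ)/def2-TZVP the calculation returns -25.3 kcal/mol for the cyanomethyl member and -23.6 kcal/mol for the ethyl member: the cyanomethyl member is lower in reaction energy by 1.7 kcal/mol. On paper, the ethyl member's reaction forwards and the cyanomethyl member's backwards add up to an exchange, whose energy is the ethyl member's reaction energy less the cyanomethyl member's. From B3LYP-D3(BJ)/def2-SVP to B3LYP-D3(BJ)/def2-TZVP, +9.6 kcal/mol is the shift of the cyanomethyl member's reaction energy and +9.9 kcal/mol that of the ethyl member's: the difference goes from +1.4 kcal/mol to +1.7 kcal/mol, a change of 0.3 kcal/mol. From 470 reactions of this class 828 pairs were formed and counted: the median shift of a reaction energy is 7.5 kcal/mol in size, the median change of a difference 0.5 kcal/mol; eight in ten differences change by 1.0 kcal/mol or less; 555 pairs can be ranked at B3LYP-D3(BJ)/def2-SVP, and at B3LYP-D3(BJ)/def2-TZVP the ranking is unchanged in 506, reversed in none and lost, as too close, in 49; this pair is one of the pairs counted for the class. For one more pair from the class, take the difference as it stands at B3LYP-D3(BJ)/def2-SVP and use that value at B3LYP-D3(BJ)/def2-TZVP: eight pairs out of ten stay within 1.0 kcal/mol; the ranking is kept in 506 of 555 ranked pairs; a difference changes by 0.5 kcal/mol in the median, a reaction energy on its own shifts by 7.5 kcal/mol: at least twice as much; the counts compare one setting with the other and give no verdict on either level. For this pair the rule is off by 0.3 kcal/mol, a miss within the 1.0 kcal/mol that covers eight pairs in ten; and the cyanomethyl member keeps the lower reaction energy from B3LYP-D3(BJ)/def2-SVP to B3LYP-D3(BJ)/def2-TZVP.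

How often such an estimate holds was counted on some computed cases of the class; for further cases it may hold less often.

The reaction energies are better taken from ωB97M-V/def2-TZVP, which on the same geometries gives -33.3 kcal/mol for the cyanomethyl member and -31.7 kcal/mol for the ethyl member.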